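Which bonds are made and which are lost in `F[C:5]F.COC(OC)[CH:3]=[C:4](C)C>>COC(OC)[C@H:3]1[C:5](F)(F)[C:4]1(C)C`?

The step drawn here, read from left to right, is an addition of a singlet carbene to an alkene (cyclopropanation).

Two bonds have to be made, C5-C3 and C5-C4, and they share C5. The double bond C3-C4 drops to a single bond. Take the left side molecule by molecule. The carbene is difluorocarbene, `F[C:5]F`: C5 carries two fluorine atoms and has no other neighbour. The alkene is `COC([CH:3]=[C:4](C)C)OC`. Its C3 bears one hydrogen and a side-chain carbon, and that carbon holds two methoxy groups and a hydrogen of its own. Its C4 bears two methyl groups. On the right stands one molecule, `COC(OC)[C@@H:3]1[C:4](C)(C)[C:5]1(F)F`, a cyclopropane: a ring of three carbons. In this molecule C5 has four single bonds, two to fluorine and two to its ring neighbours. C4 has four single bonds too, two to methyl carbons and two within the ring. C3 is the ring carbon with a hydrogen, and the drawing fixes its configuration, while C4 and C5 each hold a pair of identical groups.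

The geometries come from B3LYP-D3(BJ)/def2-SVP and stay the same at both levels; a reaction energy is the difference between the separate, relaxed molecules of the two sides; the comparison is of electronic energies in the gas phase. From M06-2X/def2-TZVP to ωB97M-V/def2-TZVP this step's reaction energy goes from -54.1 kcal/mol to -50.9 kcal/mol; the shift is +3.2 kcal/mol. For this class (134 counted steps), the same change of level shifts the reaction energy by +2.9 kcal/mol in the median, by +2.3 kcal/mol to +3.4 kcal/mol in eight of ten; this step is among those counted and lies inside that span. For a further step in this class, the class's rule gives its reaction energy at ωB97M-V/def2-TZVP as the one at M06-2X/def2-TZVP plus 2.9 kcal/mol; the margin is 0.6 kcal/mol, as far as that span reaches from the median; it is the shift's spread that the margin measures: how near either level comes to the true value is another matter. On this step: -54.1 kcal/mol plus 2.9 kcal/mol gives -51.2 kcal/mol, where ωB97M-V/def2-TZVP gives -50.9 kcal/mol, 0.3 kcal/mol away, inside the margin.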